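The bonds to be made in `C[CH:3]=[N+:6]=[N-:7].CC(C)(C)[C:4]#[C:8]C>>CC(C)(C)[C:4]1=[C:8](C)[C@@H:3](C)[N:6]=[N:7]1` are C3-C8 and N7-C4. The step drawn here, read from left to right, is a 1,3-dipolar cycloaddition of a diazo compound to an alkyne. The diazo compound is diazoethane: C3 carries one hydrogen and a methyl group and is double-bonded to N6, which has a positive formal charge, and N6 is double-bonded to the terminal nitrogen N7, which has a negative formal charge. In the unsymmetrical alkyne, a triple bond joins C4, which carries a tert-butyl group, to C8, which carries a methyl group. The new C3-C8 bond links the diazo carbon to the methyl-bearing alkyne carbon, and the new N7-C4 bond links the terminal nitrogen to the tert-butyl-bearing alkyne carbon. C3-N6 drops to a single bond, and C8-C4 drops to a double bond. The product is a neutral five-membered ring of C3, N6, N7, C4 and C8, in which C3 is a stereocentre bearing a hydrogen and a methyl group. Counted from the complex of the two partners: electronic energies, gas phase, geometries from B3LYP-D3(BJ)/def2-SVP throughout. This step's barrier reads 22.8 kcal/mol at M06-2X/def2-TZVP and 21.1 kcal/mol at ωB97M-V/def2-TZVP, a move by -1.7 kcal/mol. In its class 54 steps are computed alike, median move -1.5 kcal/mol; eight of ten of those steps lie between -2.1 kcal/mol and -1.1 kcal/mol: this step lies inside that span. On a next step computed alike the M06-2X/def2-TZVP barrier and the class's median together estimate the barrier that ωB97M-V/def2-TZVP would give, allowance 0.6 kcal/mol: in the class itself that held for eight of ten or more of the steps. The bare distance between this step's two barriers is 1.7 kcal/mol; with the median added the sum reads 21.3 kcal/mol and misses by 0.2 kcal/mol: within the allowance. This step does not belong to the 54 steps counted.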